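As drawn, a pyridine ring carries a methylene group at the carbon opposite its nitrogen, and that methylene links the ring to the reacting atoms: `c1cc(C[S:2][O:9][CH2:3][C:5]#[CH:8])ccn1>>c1cc(C[S@@:2]([CH:8]=[C:5]=[CH2:3])=[O:9])ccn1`. As drawn, from left to right, this step is a [2,3]-sigmatropic rearrangement of a propargylic sulfenate to an allenyl sulfoxide.

On the left, S2 has two neighbours: the pyridylmethyl group and O9. O9 links S2 to C3, a methylene carbon with two hydrogens. C3 is attached to C5, and C5 and C8 make up a terminal alkyne, with C8 carrying the one hydrogen at the end of the chain. S2, O9, C3, C5 and C8 form an open chain, with sulfur at one end and the alkyne terminus at the other. The pyridine ring and its methylene group have no bond on the list of changes.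

Between left and right, one bond forms and one breaks. C8-S2 is the new bond, and it joins the two ends of the chain. C3-O9 breaks, which parts the oxygen from its carbon. At the saddle point the reacting atoms form a ring of five atoms: S2, O9, C3, C5 and C8. Three further bonds change order in the same step. C5-C3, single on the left, rises to a double bond. O9-S2 also rises to a double bond. C8-C5, a triple bond on the left, is a double bond on the right.

New in the product is a sulfoxide sulfur: S2 now bears O9, the pyridylmethyl group and one end of an allene, whose other end is the methylene C3. The product is drawn with a defined configuration at S2.

On geometries from B3LYP-D3(BJ)/def2-SVP throughout: electronic energies in the gas phase, with barriers from the reactant at its lowest located minimum. The barrier of this step: 25.3 kcal/mol at B3LYP/def2-SVP; 21.7 kcal/mol at B3LYP-D3(BJ)/def2-SVP; the move, -3.6 kcal/mol. In its class, 65 steps computed alike, the same change comes to -2.3 kcal/mol in the median and to between -4.0 kcal/mol and -0.8 kcal/mol in eight of ten: this step lies inside that span. For a next step of this class computed alike: add the class's median to the barrier at B3LYP/def2-SVP and allow for 1.7 kcal/mol: in eight of ten or more of these steps the sum lay that near the barrier at B3LYP-D3(BJ)/def2-SVP. For this step too the sum came within the allowance: 23.0 kcal/mol, 1.3 kcal/mol from its barrier at B3LYP-D3(BJ)/def2-SVP; without the median added the miss is 3.6 kcal/mol; this step is one of the 65 steps counted.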